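Question: through which bonds, in what sequence and over what barrier does the step `COC(=O)C[S@@:2]([CH2:7][C:3](C)=[CH2:8])=[N:5]C(C)=O>>COC(=O)C[S:2][N:5](C(C)=O)[CH2:8][C:3](C)=[CH2:7]` run?

S2 carries three groups: a methylene that leads to the methyl ester, the methylene C7, and N5, to which it is drawn with a double bond. N5 bears an acetyl group. C7 is joined to C3, and C3 carries a methyl group and is drawn double-bonded to the terminal methylene C8. Comparing the two sides of the drawing, C8-N5 forms and C7-S2 breaks, while C3-C7 rises to a double bond and C8-C3 drops to a single bond. Sulfur ends up bonded to nitrogen by a single bond, and nitrogen keeps its acetyl group.

As drawn, from left to right, this step is a [2,3] rearrangement of an allyl sulfilimine to an N-allyl sulfenamide.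

From these structures the forecaster reasoned that the step would run in one stage through a single cyclic transition structure, with no intermediate. The forecaster argued that the acetyl group on N5 would make nitrogen a weaker nucleophile and polarize the sulfur-nitrogen bond. It reasoned that the polarized sulfur would hold C7 less firmly. The forecaster pictured the sulfur-carbon bond as soft and the nitrogen-carbon bond as stiff, so the breaking side should be easier to stretch. The methyl group on C3 should ease the stretching of C7-S2 further. The forecaster concluded that cleavage of C7-S2 would run ahead of formation of C8-N5. The forecaster expected the step to release energy, so the transition state should lie early. The forecaster also guessed a figure for the barrier.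

Now to the calculation. The level is B3LYP-D3(BJ)/def2-SVP in the gas phase, the energies are given in electronic energy and a barrier is counted from the minimum at the reactant end of the path, unless something else is named. By bond order is meant the Wiberg bond order in the IAO basis, by charge the IAO charge.

On the shape of the path, the blind forecast that the path would run in one stage holds: the path has a single stage.

Take C8-N5 and C7-S2: once 2% of the stretch of the path in which the bonds change lies behind, the electronic energy at B3LYP-D3(BJ)/def2-SVP in the gas phase has come to 7.6 kcal/mol above the minimum at the reactant end of the path; C8-N5 measures 2.83 Å (bond order 0.02), C7-S2 measures 1.92 Å (0.84).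

Where does the transition state lie? 49% of the stretch of the path in which the bonds change lies before the transition state. The blind forecast that the transition state would be early holds: the two forming and breaking bonds have made 35% of their change in bond order at the transition state, on average: by that measure (under 40% early, over 60% late) it is early; where it lies on the way, in per cent of the stretch, is another measure.

How high is the barrier? The calculation gives a 24.2 kcal/mol barrier above the minimum at the reactant end of the path, in electronic energy at ωB97M-V/def2-TZVP//B3LYP-D3(BJ)/def2-SVP in the gas phase. Beside it stands a 14.5 kcal/mol barrier above the minimum at the reactant end of the path, in electronic energy at B3LYP-D3(BJ)/def2-SVP in the gas phase. The blind forecast of 22.0 kcal/mol for the barrier in electronic energy above the minimum at the reactant end of the path at B3LYP-D3(BJ)/def2-SVP in the gas phase was 7.5 kcal/mol too high.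

Do C7-S2 and C8-N5 change together or one after the other? The blind forecast that C7-S2 would change before C8-N5 along the path holds: along the path C8-N5 lags behind C7-S2. C7-S2 reaches half of its change at 51% of the stretch of the path in which the bonds change, and C8-N5 reaches half of its change at 68% of that stretch.

Turn again to C8-N5 and C7-S2: once 98% of the stretch of the path in which the bonds change lies behind, the electronic energy at B3LYP-D3(BJ)/def2-SVP in the gas phase has come to 11.3 kcal/mol below the minimum at the reactant end of the path; C8-N5 measures 1.57 Å (bond order 0.90), C7-S2 measures 2.76 Å (0.05).

From the point at 98% of that stretch the energy has 18.8 kcal/mol yet to fall to the minimum at the product end of the path. The step has a reaction energy of -30.1 kcal/mol between the minima at the two ends of the path, in electronic energy at B3LYP-D3(BJ)/def2-SVP in the gas phase. Oxidised sulfur needs a larger basis than def2-SVP. B3LYP-D3(BJ)/def2-SVP puts this step's reaction energy too low: on the same geometries ωB97M-V/def2-TZVP gives -22.3 kcal/mol.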